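In the substrate `c1c(c2cccnc2[c:4](c1)[O-:7])CNc1cccc(n1)C`, O7 carries the formal negative charge and sits on C4 of a fused pair of aromatic rings. One neighbour of C4 is a ring-fusion carbon bonded to the ring nitrogen of the second ring; the other neighbour is an aromatic carbon bearing hydrogen. In the bromoethane `C[CH2:6][Br:3]`, C6 carries Br3, a methyl group and two hydrogens. The whole step, as drawn, reads `c12cccnc1[c:4]([O-:7])ccc2CNc1nc(ccc1)C.C[CH2:6][Br:3]>>Cc1nc(NCc2c3cccnc3[c:4]([O:7][CH2:6]C)cc2)ccc1.[Br-:3]`. In kind, the step is a halide displacement at carbon by an aryloxide. Between the two sides, O7-C6 forms and C6-Br3 breaks, and bromide appears as the second product.

How high is the barrier of this step? And what does that height become under another kind of energy or another zero of the count?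

Throughout, the zero is the isolated molecules, in gas-phase electronic energy, unless said otherwise. Both energies and geometries were produced by the neural network potential OrbMol v2. The calculation puts the step at a 3.9 kcal/mol barrier, in electronic energy, above the separated molecules. A single initial conformer lies behind the barrier.

Beside the bare electronic energy stands one further kind, free energy with low modes after Grimme. In that treatment, the entropy of each vibration lies between that of a harmonic oscillator and that of a free rotor, nearer the rotor the softer the vibration, while zero-point energy and enthalpy stay harmonic. This kind of energy places the same saddle point at a 17.1 kcal/mol barrier, in free energy (1 atm, 298 K, low modes treated after Grimme), above the separate molecules. The barrier counted from the separated molecules rises by 13.2 kcal/mol as free energy takes the place of electronic energy.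

From where is the barrier counted? Two partners offer a second zero beside the separate molecules: the minimum that they form with each other. That zero gives a 14.1 kcal/mol barrier, in electronic energy, above the two partners' complex. From the two partners' complex the electronic barrier is 10.2 kcal/mol higher than from the isolated molecules. In free energy, the same saddle point and the same zero give a 15.9 kcal/mol barrier, in free energy, above the complex of both partners. The potential imitates ωB97M-V/def2-TZVPD.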